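Look first at what is on the page. The ketenes `O=[C:4]=[CH:2]F` and `C[CH:2]=[C:4]=O` each meet the same aldehyde, `[O:1]=[CH:7]CC1CCCC1`. The one change is the group on C2: fluorine in the fluoro member, a methyl group in the methyl member. C2 is the end carbon of the ketene and one of the reacting atoms. C2-C7 forms here, joining it to the aldehyde carbon that carries the cyclopentylmethyl chain. C4, the central ketene carbon, stands next to the changed group, and C4-O1 forms to the aldehyde oxygen. The products, `O=C1O[C@@H](CC2CCCC2)[C@H]1F` and `C[C@@H]1C(=O)O[C@@H]1CC1CCCC1`, are four-membered lactones.

The forecaster reasoned that the barrier would depend mostly on how electrophilic C4 would be and how easily C2 could bear negative character. The forecaster expected the methyl group to push electron density into the ketene and make C4 less electrophilic. The methyl group was also expected to destabilize the charge at C2 and to sit close to the chain on C7 as the ring closes. Fluorine should pull electron density away inductively and make C4 a better acceptor for O1. It should also help C2 carry partial negative charge and pose little hindrance to the aldehyde. The forecaster concluded that the fluoro member would have the lower barrier. The forecaster guessed a figure for that gap as well.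

Unless something else is named, an energy here is an electronic energy at ωB97M-V/def2-TZVP on geometries from B3LYP-D3(BJ)/def2-SVP in the gas phase, and a barrier is counted from the complex of the two partners. The blind forecast that the fluoro member would have the lower barrier holds: the barrier in electronic energy above the complex of the two partners at ωB97M-V/def2-TZVP//B3LYP-D3(BJ)/def2-SVP in the gas phase for the fluoro member, 17.6 kcal/mol, is lower than that for the methyl member, 28.1 kcal/mol. The barrier in electronic energy above the complex of the two partners at ωB97M-V/def2-TZVP//B3LYP-D3(BJ)/def2-SVP in the gas phase of the methyl member lies 10.5 kcal/mol above that of the fluoro member. On the width of that gap, the blind forecast of 3.0 kcal/mol for the gap by which the fluoro member would lie below the other, both barriers taken in electronic energy above the complex of the two partners at ωB97M-V/def2-TZVP//B3LYP-D3(BJ)/def2-SVP in the gas phase, came out 7.5 kcal/mol too small.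

Now to the transition states. Bond orders are Wiberg bond orders in the IAO basis, at B3LYP-D3(BJ)/def2-SVP. The changed group sits on C2. The bond to look at then is C2-C7. The share of its change in bond order that C2-C7 has made at the transition state of the fluoro member, 24%, is smaller than that at the transition state of the methyl member, 30%. The other new bond is C4-O1, one atom along from the changed group. The share of its change in bond order that C4-O1 has made at the transition state of the fluoro member, 35%, is smaller than that at the transition state of the methyl member, 42%. The mean share of their change in bond order that the two forming bonds have made at the transition state of the fluoro member, 30%, is smaller than that at the transition state of the methyl member, 36%. The transition state is early in both members. On how evenly the two bonds change, the synchronicity at the transition state of the fluoro member, 0.81, and that at the transition state of the methyl member, 0.83, are about the same.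

The product end of the path comes next: the reaction energy in electronic energy between the minima at the two ends of the path at ωB97M-V/def2-TZVP//B3LYP-D3(BJ)/def2-SVP in the gas phase for the methyl member, -28.8 kcal/mol, is higher than that for the fluoro member, -39.6 kcal/mol.

The calculation also has a 15.8 kcal/mol barrier in electronic energy above the complex of the two partners at B3LYP-D3(BJ)/def2-SVP in the gas phase for the fluoro member. Beside it stands a 26.2 kcal/mol barrier in electronic energy above the complex of the two partners at B3LYP-D3(BJ)/def2-SVP in the gas phase for the methyl member.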